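`C[C@@H:1]([O:9][CH:4]=[CH2:7])[C:6]#[C:3]c1cccc(F)c1`

A: Six atoms make up the ring in which the bonds change: C1, O9, C4, C7, C3 and C6. The reaction as drawn is `C[C@@H:1]([O:9][CH:4]=[CH2:7])[C:6]#[C:3]c1cccc(F)c1>>C[CH:1]=[C:6]=[C:3](c1cccc(F)c1)[CH2:7][CH:4]=[O:9]`.

B: What does each side hold?

A: In the reactant, O9 joins C1 to the vinyl unit of C4 and C7. C1 also carries the methyl group and the alkyne unit of C6 and C3, and the fluorinated benzene ring stands on C3. In the product, C4 is the aldehyde carbon with O9 on it, C7 is a methylene group joined to C3, and C1, C6 and C3 make up the allene.

B: Which bonds does the drawing ask to change?

A: C7-C3 forms and O9-C1 breaks. C4-O9 rises to a double bond, C1-C6 rises to a double bond, and C7-C4 drops to a single bond. C6-C3 is drawn triple on the left and double on the right.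

B: What kind of step is it?

A: The step drawn here, read from left to right, is a propargyl Claisen-type [3,3]-sigmatropic rearrangement to an allene. In the computed transition state, the group on the carbon losing its bond to oxygen is pseudo-equatorial: seen along the breaking bond, it lies farther than that carbon's hydrogen from the carbon beyond the oxygen; the pseudo-axial arrangement was not computed, so this barrier is that of the pseudo-equatorial arrangement alone and is not shown to be the reaction's lowest.

B: Let us walk the path from the reactant end. Start with the two drawn bonds, C7-C3 and O9-C1.

A: The level is B3LYP-D3(BJ)/def2-SVP in the gas phase and the energies are given in electronic energy, unless something else is named; a barrier is counted from the minimum at the reactant end of the path. By bond order is meant the Wiberg bond order in the IAO basis, by charge the IAO charge. In the calculation, at 25% of the stretch of the path in which the bonds change the electronic energy at B3LYP-D3(BJ)/def2-SVP in the gas phase is 23.6 kcal/mol above the minimum at the reactant end of the path, with C7-C3 at 2.46 Å (bond order 0.14), O9-C1 at 1.76 Å (0.61).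

B: Where does the transition state lie?

A: The transition state lies at 39% of the stretch of the path in which the bonds change.

B: How high does it stand?

A: The calculation gives a 26.2 kcal/mol barrier in electronic energy above the minimum at the reactant end of the path at B3LYP-D3(BJ)/def2-SVP in the gas phase. Beside it stands a 32.2 kcal/mol barrier in electronic energy above the minimum at the reactant end of the path at ωB97M-V/def2-TZVP//B3LYP-D3(BJ)/def2-SVP in the gas phase.

B: How much of their change in bond order have C7-C3 and O9-C1 made at the transition state?

A: The two forming and breaking bonds have made 42% of their change in bond order at the transition state, on average: by that measure (under 40% early, over 60% late) it is central; where it lies on the way, in per cent of the stretch, is another measure. The path has a single stage.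

B: And further along the path, where do C7-C3 and O9-C1 stand?

A: On the computed path, at 97% of the stretch of the path in which the bonds change the electronic energy at B3LYP-D3(BJ)/def2-SVP in the gas phase is 2.3 kcal/mol below the minimum at the reactant end of the path, with C7-C3 at 1.58 Å (bond order 0.91), O9-C1 at 2.45 Å (0.03). The point at 97% of that stretch is not the path's end: its energy stands 18.4 kcal/mol above the minimum at the product end of the path. For the whole step there is a -20.7 kcal/mol reaction energy in electronic energy between the minima at the two ends of the path at B3LYP-D3(BJ)/def2-SVP in the gas phase.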